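Problem as set: take the rearrangement `C[O:9][C@H:3](N)[C@H:5]1N[CH2:4]1>>C[O:9][C@H:5]1N[CH2:4][C@H:3]1N`, in which an aziridine bearing a methoxy and amino substituted carbon gives an azetidine. How high is the barrier, and what kind of transition state is it in terms of position between the two sides? The convention for the answer: barriers are counted from the reactant as the data set optimised it on its own; unless something else is named they are given in electronic energy, in the gas phase, at B3LYP-D3/TZVP. The saddle point and the energies, at B3LYP-D3/TZVP, come from the RGD1 data set, which assigned the saddle point to this reaction with a trained classifier and reports no path followed from it at a DFT level; ours, on the data set's geometries, are the bond orders and charges, at B3LYP-D3(BJ)/def2-SVP.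

Solution. I read the structures before anything else. In the reactant `C[O:9][C@H:3](N)[C@H:5]1N[CH2:4]1`, C3 sits outside the ring and carries the methoxy oxygen O9 and an amino group. C5 and C4 are the two carbons of the three-membered ring, and C5 is the one attached to C3. In the product `C[O:9][C@H:5]1N[CH2:4][C@H:3]1N`, C3 is a ring member of a four-membered ring and O9 sits on C5. So four bonds change. C3-C4 forms. C5-O9 forms. C5-C4 breaks. C3-O9 breaks. The bond between C3 and C5 stays, and two groups swap places on it. The reacting atoms C3, C4, C5 and O9 make a ring of four atoms at the saddle point.

Question one: how high? The forecaster reasoned that the amino group on C3 could stabilise positive charge as the oxygen leaves. It thought that the ring expansion would give up only a small driving force. The forecaster argued that the cost should come from stretching two sigma bonds at once in a compact four-centre arrangement with poor overlap, and it expected the amino donation to soften that cost somewhat.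

The calculation gives a 76.6 kcal/mol barrier in electronic energy at B3LYP-D3/TZVP in the gas phase (above the reactant as the data set optimised it on its own). On the barrier: the blind forecast of 48.0 kcal/mol for the barrier in electronic energy at B3LYP-D3/TZVP in the gas phase (above the reactant as the data set optimised it on its own) was 28.6 kcal/mol too low. For the balance of the two sides the calculation gives a reaction energy of -3.5 kcal/mol in electronic energy at B3LYP-D3/TZVP in the gas phase (between the molecules of the two sides, each as the data set optimised it on its own). For the way back it gives a reverse barrier of 80.1 kcal/mol in electronic energy at B3LYP-D3/TZVP in the gas phase (above the product as the data set optimised it on its own).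

Question two: what do the two carbon-carbon distances at C4 look like at the saddle point? The forecaster pictured both as long but not severed. It expected the breaking ring bond to be well stretched, and it expected the forming bond to be somewhat longer than that one. The forecaster reasoned that bond formation should be less advanced than cleavage.

The calculated saddle point has C3-C4 at 2.35 Å and C5-O9 at 1.96 Å and C5-C4 at 1.81 Å and C3-O9 at 2.43 Å at the transition state. On the forming carbon-carbon bond: the forecast of 2.15 Å for C3-C4 was 0.20 Å too short. On the breaking carbon-carbon bond: the forecast of 2.02 Å for C5-C4 was 0.21 Å too long.

Question three: how far has each bond changed at the saddle point? Note on terms: by bond order is meant the Wiberg bond order in the IAO basis, by charge the IAO charge, at B3LYP-D3(BJ)/def2-SVP on the data set's geometries. For the two breaking bonds, C3-O9 has made 88% of its change in bond order at the transition state, and C5-C4 has made 54% of its change in bond order. For the two forming bonds, C5-O9 has made 32% of its change in bond order, and C3-C4 has made 25% of its change in bond order. Comparing the two bonds at C3: C3-O9 is further along than C3-C4 at the transition state. Comparing the two bonds at C5: at the transition state, C5-C4 is further along than C5-O9. The oxygen shows a charge of -0.62 e on O9 at the transition state, and its former partner shows a charge of 0.08 e on C3.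

Question four: where does that put the transition state overall? Over all four, the four forming and breaking bonds have made 50% of their change in bond order on average, and this is a central transition state.

In short: a barrier of 76.6 kcal/mol in electronic energy at B3LYP-D3/TZVP in the gas phase (above the reactant as the data set optimised it on its own); a central transition state.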